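`O=[C:2](O)[NH:3]/[CH:4]=[N:1]/O`

A carboxyl group on N3 and a hydroxyl group on N1 stand beside the reacting atoms in `O=[C:2](O)[NH:3]/[CH:4]=[N:1]/O>>[H]/[N:3]=[CH:4]/[N:1](O)[C:2](=O)O`. The bonds that change in this step: a carbon-nitrogen bond forms, a carbon-nitrogen bond breaks, a carbon-nitrogen single bond becomes a double bond and a carbon-nitrogen double bond becomes a single bond; the members of its class, steps that start from one molecule, drawn from a public data set and recomputed here, share this pattern. Membership goes by the changing bonds and by which of them share an atom, not by what else the molecule bears; the largest member has 9 non-hydrogen atoms.

The reactant is an open-chain molecule of seven non-hydrogen atoms, with a carbon-nitrogen double bond at one end of its backbone and a carboxyl group at the other. C2 is the carboxyl carbon: it bears a carbonyl oxygen and a hydroxyl group, and its third neighbour is N3. N3 bears one hydrogen and joins C2 to C4. C4 bears one hydrogen and is double-bonded to N1, and N1 carries a hydroxyl group. Along the backbone N1 stands three bonds from C2, with N3 and C4 between them. In this step C2-N1 forms and N3-C2 breaks. N3-C4 rises to a double bond, and C4-N1 drops to a single bond. At the saddle point N1, C2, N3 and C4 make up a ring of four atoms. The product carries the carboxyl group on N1, which now bears C2, C4 and its hydroxyl group, while N3 bears one hydrogen and its double bond to C4.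

In this class one molecule passes through the saddle point; level, geometries and harmonic frequencies: B3LYP-D3(BJ)/def2-SVP; an ideal gas, 298.15 K, 1 atm; barriers count from the minimum at the reactant end of the path. The Gibbs free energy of activation is the electronic barrier plus the changes in zero-point energy and thermal enthalpy, plus the entropy term, which is minus the temperature times the change in entropy. In electronic energy the barrier is 49.9 kcal/mol, in free energy 49.0 kcal/mol: this step's correction comes to -0.9 kcal/mol. 76 steps of the class are counted: their median correction is -1.8 kcal/mol, and four of five run from -3.2 kcal/mol to -0.7 kcal/mol; this step's correction lies inside that range. A margin of 1.4 kcal/mol around the electronic barrier less 1.8 kcal/mol took in at least four in five of these steps: keep it for a further step. Tried on this step: 49.9 kcal/mol with 1.8 kcal/mol taken off comes to 48.1 kcal/mol; the calculation gives 49.0 kcal/mol: 0.9 kcal/mol off, inside the margin.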